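`CO[C:6]1=[CH:5][C@@H:8]2[C:11](=O)[O:9][C@H:10]1[C:2](C)=[C:7]2OC`

C8-C11 and C10-O9 are the bonds at stake in `CO[C:6]1=[CH:5][C@@H:8]2[C:11](=O)[O:9][C@H:10]1[C:2](C)=[C:7]2OC>>CO[c:6]1[cH:5][cH:8][c:7](OC)[c:2](C)[cH:10]1.O=[C:11]=[O:9]`: both break, and the drawing shows no bond forming between atoms that were apart. The reactant is one molecule, built on a six-membered carbon ring that holds two carbon-carbon double bonds. C8 and C10 stand opposite each other in the ring, and each carries one hydrogen. A two-atom link joins them: the carbonyl carbon C11 sits on C8, O9 sits on C10, and C11 and O9 are bonded to each other. On one side of C8 lies C5, which carries a hydrogen and is double-bonded to C6, a carbon bearing a methoxy group and adjacent to C10. On the other side lies C7, which bears a second methoxy group and is double-bonded to C2, a carbon bearing a methyl group and also adjacent to C10. The link leaves as carbon dioxide, made up of C11, its carbonyl oxygen and O9, with O9-C11 rising to a double bond. The six ring carbons emerge as a benzene ring, in which C8 and C10 each bear a hydrogen as their sole substituent.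

This reaction's class has a card (a summary in numbers, counted over reactions of one class), which rests on 47 reactions of our own computing; each is, as drawn, a retro-Diels-Alder loss of carbon dioxide from the bicyclic adduct of a 2-pyrone and an alkyne; they all start from the adduct of 2-pyrone, or a 2-pyrone with one group at position 3, 4, 5 or 6, and a disubstituted alkyne; they have 11 to 15 non-hydrogen atoms in all. All energies here are electronic, at ωB97M-V/def2-TZVP//B3LYP-D3(BJ)/def2-SVP in the gas phase, and a barrier is measured from the minimum at the reactant end of the path. The barriers on the card centre on a median of 19.2 kcal/mol and, for eight of ten, stay between 16.9 kcal/mol and 21.3 kcal/mol. With each member left out in turn, the median of the others misses its barrier by 1.9 kcal/mol on the mean and comes within two kcal/mol for 68% of them. This reaction's own estimate, made without it, is 19.3 kcal/mol. For this reaction the calculation gives a barrier of 17.1 kcal/mol. Against the card's middle eight tenths this barrier lies inside the span. The estimate missed by 2.2 kcal/mol, too high; that is about as large as the card's mean error of 1.9 kcal/mol. At the saddle point, C8-C11: between 1.67 Å and 1.81 Å in eight of ten of the card's reactions, 1.74 Å by the card's estimate, 1.67 Å in the calculation; C10-O9: between 1.88 Å and 1.96 Å in eight of ten of the card's reactions, 1.93 Å by the card's estimate, 1.94 Å in the calculation.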